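Start with the nitrone `CC[N+:3](=[CH2:9])[O-:1]` and the alkyne `FC[C:2]#[CH:4]`: the same two molecules, and two ways to join them. The nitrone offers two ends for new bonds, its carbon C9 and its oxygen O1. The alkyne also offers two ends: C2, which carries the fluoromethyl group, and C4, which carries a hydrogen. The ethyl group stays on N3 throughout.

One way of pairing these ends is the substituted carbon at carbon path, `CC[N+:3](=[CH2:9])[O-:1].FC[C:2]#[CH:4]>>CC[N:3]1[CH2:9][C:2](CF)=[CH:4][O:1]1`. Here C9-C2 forms and O1-C4 forms, and the fluoromethyl group ends up on the ring carbon bonded to C9. The other way is the substituted carbon at oxygen path, `CC[N+:3](=[CH2:9])[O-:1].FC[C:2]#[CH:4]>>CC[N:3]1[CH2:9][CH:4]=[C:2](CF)[O:1]1`. Here C9-C4 forms and O1-C2 forms, and the fluoromethyl group ends up on the ring carbon bonded to O1.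

Either way two bonds form, and the product is a five-membered ring of N3, O1, C9, C2 and C4. In both products C9-N3 drops to a single bond, and the triple bond of the alkyne ends up as a ring double bond. The two products have the same atoms and differ in the place of the group on that double bond.

For what comes below, the bond orders are of Wiberg's kind, in the IAO basis and the charges are IAO charges, at B3LYP-D3(BJ)/def2-SVP. The open questions are these. How long are the new bonds at each transition state? How high is each barrier? Which path has the lower one? Where do the two transition states differ?

At the transition state of each path, the reacting atoms form a ring of five atoms. Follow the path that joins C9 to C2. The optimised saddle point has lengths of 2.20 Å for C9-C2 and 2.06 Å for O1-C4 at the transition state of the substituted carbon at carbon path. Now take the path that joins C9 to C4. Its saddle point shows lengths of 2.15 Å for C9-C4 and 2.19 Å for O1-C2 at the transition state of the substituted carbon at oxygen path.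

Next come the heights of the two barriers. What follows is electronic energy at ωB97M-V/def2-TZVP on geometries from B3LYP-D3(BJ)/def2-SVP in the gas phase, with each barrier counted from the separated molecules, wherever nothing else is named. Setting the two paths side by side from their common zero, going from the substituted carbon at oxygen path to the substituted carbon at carbon path raises the barrier in electronic energy above the separated molecules at ωB97M-V/def2-TZVP//B3LYP-D3(BJ)/def2-SVP in the gas phase by 1.1 kcal/mol, from 10.0 kcal/mol to 11.1 kcal/mol. The substituted carbon at oxygen path is favoured over the substituted carbon at carbon path, of the paths computed.

Where do the two transition states differ? Take the nitrone carbon, which both paths share: the charge on C9 at the transition state of the substituted carbon at oxygen path, -0.18 e, and that at the transition state of the substituted carbon at carbon path, -0.18 e, are about the same. The nitrone oxygen comes next: the charge on O1 at the transition state of the substituted carbon at oxygen path, -0.45 e, is more negative than that at the transition state of the substituted carbon at carbon path, -0.42 e. On the alkyne carbons, the path that joins C9 to C4 has a charge of -0.26 e on C4 at the transition state of the substituted carbon at oxygen path and a charge of 0.00 e on C2. The path that joins C9 to C2 has a charge of -0.12 e on C2 at the transition state of the substituted carbon at carbon path and a charge of -0.14 e on C4.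

How far have the new bonds come? At the transition state of the substituted carbon at carbon path, C9-C2 and O1-C4 are about equally far along. And where does each saddle point stand along its path? The transition state is early in both paths.

What about the two products? The reaction energy in electronic energy between the separate, relaxed molecules of the two sides at ωB97M-V/def2-TZVP//B3LYP-D3(BJ)/def2-SVP in the gas phase on the substituted carbon at oxygen path, -52.9 kcal/mol, and that on the substituted carbon at carbon path, -53.0 kcal/mol, are about the same.

Now the two barriers from the method behind the geometries, to set beside that gap: the barrier in electronic energy above the separated molecules at B3LYP-D3(BJ)/def2-SVP in the gas phase on the substituted carbon at oxygen path, 5.3 kcal/mol, and that on the substituted carbon at carbon path, 5.2 kcal/mol, are about the same.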